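`c1ccc([N-:2][N+:3]#[CH:1])cc1.CCOC(=O)[C:9]#[CH:7]`

On the left of this step, a phenyl ring sits on N2 of the nitrile imine and an ester group sits on C9 of the alkyne: `c1ccc([N-:2][N+:3]#[CH:1])cc1.CCOC(=O)[C:9]#[CH:7]>>CCOC(=O)[c:9]1[n:2](-c2ccccc2)[n:3][cH:1][cH:7]1`. As drawn, from left to right, this step is a 1,3-dipolar cycloaddition of a nitrile imine to an alkyne.

The nitrile imine is an open chain of three atoms, running from C1 through N3 to N2. Its C1 end carries one hydrogen, and C1-N3 is drawn as a triple bond. N3 bears the positive formal charge and N2 the negative one. The alkyne is ethyl propiolate. Its C7 end carries one hydrogen, and C9 carries the ethyl ester through the carbonyl carbon. C7-C9 is also drawn as a triple bond.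

On the right stands one molecule, a pyrazole. Its central ring has five atoms, two of them nitrogen and three of them carbon. C1-C7 forms, joining the hydrogen-bearing end of the nitrile imine to the hydrogen-bearing end of the alkyne. N2-C9 forms, joining the phenyl-bearing nitrogen to the ester-bearing carbon. The ring runs N2, N3, C1, C7, C9 and back to N2. The phenyl ring and the ester group therefore stand on neighbouring ring atoms, and the hydrogens of C1 and C7 do the same on the opposite side of the ring. The drawing marks no bond as breaking. C1-N3 and C7-C9 appear on the right as bonds of the ring, and the right side shows no formal charges.

A single level serves throughout, B3LYP-D3(BJ)/def2-SVP in the gas phase, for geometries and harmonic frequencies too; the two reaction energies told here are taken between the separate, relaxed molecules of the two sides, as the product side's energy less the reactant side's; throughout this class two molecules become one. This step's reaction energy is -112.1 kcal/mol in electronic energy and -106.0 kcal/mol with zero-point energy: a correction of +6.1 kcal/mol. Zero-point energy is what vibrations hold even at absolute zero; two molecules end as one, so free motion has turned into further vibrations, and the product side holds more zero-point energy. Across all classes, over 22,029 computed steps in which two molecules become one (none larger than 28 non-hydrogen atoms), around a median of +4.5 kcal/mol, four in five of the corrections lie from +3.4 kcal/mol to +5.6 kcal/mol; without a class to go by, the estimate is the electronic reaction energy plus 4.5 kcal/mol, give or take 1.1 kcal/mol. That count is mostly of cycloadditions, though, and a whole class of any kind can lie outside its margin. The 384 steps counted for this class have their median correction at +5.8 kcal/mol, and four in five of the corrections lie between +5.3 kcal/mol and +7.0 kcal/mol; the step told here stands inside that range. To estimate the reaction energy with zero-point energy of a further step of this class, add 5.8 kcal/mol to its electronic reaction energy and allow 1.2 kcal/mol (how far that range reaches from its median); such a margin covers the correction alone and says nothing of how accurate either reaction energy is. On this step, by the count of molecules alone, -112.1 kcal/mol plus 4.5 kcal/mol gives -107.6 kcal/mol, 1.6 kcal/mol from the computed -106.0 kcal/mol: outside the count's margin of 1.1 kcal/mol. The class's rule on this step: -112.1 kcal/mol plus 5.8 kcal/mol gives -106.3 kcal/mol, 0.3 kcal/mol from the computed -106.0 kcal/mol, inside the class's margin of 1.2 kcal/mol; of the two the class's rule lands nearer.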